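Look at what the forecaster had in front of it, and look with the same eyes: `C[C:5]1=[C:1](c2cccc([N+](=O)[O-])c2)[CH2:8]O[CH2:6]1>>C[c:5]1[c:1](-c2cccc([N+](=O)[O-])c2)[cH:8]o[cH:6]1.[H][H]`. The forecaster reasoned that the ring would end up as a furan once one hydrogen left each methylene carbon.

As drawn, from left to right, this step is a loss of dihydrogen from a five-membered ring (a 1,4-elimination across the ring).

What can you read off the drawing? The ring holds five atoms: C1, C5, C6, the oxygen and C8. C1 carries the nitrophenyl group and C5 the methyl group, and these two carbons share the double bond. C6 and C8 are the two methylene carbons, each joined to the ring oxygen. H6 is bonded to C6 and H8 to C8. Which bonds change as drawn? C6-H6 breaks, H8-C8 breaks, and H8-H6 forms. In the furan as drawn, C8-C1 and C5-C6 are the double bonds, and C1-C5 is the single bond between them.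

How hard should this be? The forecaster pictured the electrons of C1-C5 shifting toward C6 and C8 while both hydrogens left in one movement. It reasoned that two strong carbon-hydrogen bonds would have to be substantially broken before the new bond could repay them. It expected the aryl ring to ease the transition state slightly. The forecaster judged the nitro group too remote to matter much. From those costs the forecaster inferred a figure for the barrier.

And the geometry at the top? The carbon-hydrogen bonds should be appreciably stretched but still unsevered, and the distance between the hydrogens should approach a bonding value while staying wider than in free dihydrogen. With making and breaking roughly balanced, the transition state would stand in the central region of the path.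

Now turn to the calculation. One convention comes before any energy: unless something else is named, an energy here is an electronic energy at ωB97M-V/def2-TZVP on geometries from B3LYP-D3(BJ)/def2-SVP in the gas phase, and a barrier is counted from the minimum at the reactant end of the path.

How high is the pass, then? The calculation arrives at a barrier in electronic energy above the minimum at the reactant end of the path at ωB97M-V/def2-TZVP//B3LYP-D3(BJ)/def2-SVP in the gas phase that comes to 54.1 kcal/mol. The blind forecast of 44.0 kcal/mol for the barrier in electronic energy above the minimum at the reactant end of the path at ωB97M-V/def2-TZVP//B3LYP-D3(BJ)/def2-SVP in the gas phase was 10.1 kcal/mol too low. And the balance of the whole step? Here you have a reaction energy in electronic energy between the minima at the two ends of the path at ωB97M-V/def2-TZVP//B3LYP-D3(BJ)/def2-SVP in the gas phase that comes to 14.4 kcal/mol.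

Now stand on the saddle point itself. The structure there has a single imaginary frequency of 1577i cm-1. The path has a single stage. Which atoms carry that motion? Of the stretching of the three forming and breaking bonds in the imaginary mode, H8-H6 makes up 52%. For the two carbon-hydrogen bonds, of the stretching of the three forming and breaking bonds in the imaginary mode, H8-C8 makes up 24%. Likewise, of the stretching of the three forming and breaking bonds in the imaginary mode, C6-H6 makes up 24%.

Take the contact between the two hydrogens. The optimised structure has H8-H6 measuring 1.05 Å at the transition state. The forecast of 0.98 Å for H8-H6 was 0.07 Å too short, which counts as a hit. For comparison, you find H8-H6 measuring 0.76 Å at the product end of the path.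

What of the bonds that break? The calculation takes you from H8-C8 measuring 1.11 Å at the reactant end of the path to H8-C8 measuring 1.50 Å at the transition state. The forecast of 1.48 Å for H8-C8 was 0.02 Å too short, which counts as a hit. On the other side of the oxygen you meet C6-H6 measuring 1.11 Å at the reactant end of the path and C6-H6 measuring 1.52 Å at the transition state. H8-C8 at the transition state, 1.50 Å, and C6-H6, 1.52 Å, are about the same. Along the path C6-H6 and H8-C8 change together.

You need a scale for the next question: bond orders are Wiberg bond orders in the IAO basis and charges are IAO charges, at B3LYP-D3(BJ)/def2-SVP. The three drawn bonds carry a bond order of 0.43 for H8-H6 at the transition state, a bond order of 0.47 for H8-C8 and a bond order of 0.45 for C6-H6. The ring shows a bond order of 1.20 for C8-C1, a bond order of 1.23 for C5-C6 and a bond order of 1.51 for C1-C5. The bond order of H8-C8 at the transition state, 0.47, and that of C6-H6, 0.45, are about the same.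

And the charges on the two hydrogens? Compare a charge of 0.11 e on H8 at the reactant end of the path with a charge of 0.00 e on H8 at the transition state. Beside them stand a charge of 0.12 e on H6 at the reactant end of the path and a charge of 0.00 e on H6 at the transition state.

How far along is each bond, then? H8-H6 has covered 43% of the way to its product bond order. H8-C8 has covered 50% of the way to its product bond order, and C6-H6 has covered 51% of the way to its product bond order. On average the three forming and breaking bonds stand at 48% of their change in bond order. The blind forecast that the transition state would be central holds: the transition state is central.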